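The reaction as drawn: `n1cc(-c2c[n:9]cc(N)c2)cnc1N.[Br:8][CH2:2]c1ccc(cc1)F>>Nc1ncc(-c2c[n+:9]([CH2:2]c3ccc(cc3)F)cc(c2)N)cn1.[Br-:8]`. In the substrate, N9 is the pyridine ring nitrogen. Both ring carbons beside N9 carry hydrogen, and the amino group and the aminopyrimidine ring sit on the next two ring carbons out. In the fluorobenzyl bromide, C2 is a methylene carbon bearing Br8 and the fluorophenyl ring, with the fluorine para to C2. On the right of the arrow, N9 carries C2 and a formal positive charge, and bromide stands alone as an anion. So N9-C2 forms and C2-Br8 breaks. In kind, the step is a substitution of halide by a pyridine-type nitrogen.

How high is the barrier of this step? Which kind of energy stands behind the number, and where does the count begin? Throughout, counting starts at the separate molecules, in gas-phase electronic energy, if nothing else is said. The origin of the geometries and energies is a neural network potential, OrbMol v2. For this step the computation gives a barrier of 22.3 kcal/mol, in electronic energy, above the separated molecules. The barrier is that of a single initial conformer.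

Now change the kind of energy. The treatment after Grimme gives each vibration an entropy between that of a harmonic oscillator and that of a free rotor, closer to the rotor the softer the vibration, while zero-point energy and enthalpy stay harmonic. Free energy (Grimme's treatment of low modes, 298 K, 1 atm) in place of electronic energy lifts the barrier from the isolated molecules by 14.0 kcal/mol. The step then has a barrier of 36.3 kcal/mol, in free energy, above the separate molecules.

Now the zero of the count. The two reactants offer two of them: each molecule on its own, or both held together as one unit. The electronic barrier is 6.3 kcal/mol higher from the complex of both partners than from the separated molecules. The same saddle point carries a barrier of 28.6 kcal/mol, in electronic energy, above the partners' complex. Beside that number stands a barrier of 29.7 kcal/mol, in free energy, above the two partners' complex. The potential aims to copy ωB97M-V with def2-TZVPD.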